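Groups at the reacting atoms, straight off the drawing in `C#C[C@H]1N[C@H:3]1[C:8]#[N:1]>>C#C[C@H]1N[C@H:3]1[N+:1]#[C-:8]`: C3 is a ring carbon carrying one hydrogen and the cyano group, with C8 as that group's carbon and N1 as its nitrogen. What changes in this step is this: a carbon-nitrogen bond forms and a carbon-carbon bond breaks; the class of this step holds steps that start from one molecule, taken from two public data sets and computed anew, that share one pattern of such changes with it. In the steps of one class the same bonds change and the same ones share an atom; the members have at most 10 non-hydrogen atoms. Now the molecule, for my own later reference. The reactant is an aziridine: a three-membered ring of two carbons and one nitrogen, and the ring nitrogen carries a hydrogen. The ring carbon bonded to C3 carries one hydrogen and an ethynyl group, whose triple bond ends in a terminal hydrogen. The reactant has no formal charges. On the cyano group, C8 is singly bonded to C3 and triply bonded to N1, and N1 has no other neighbour. This is one molecule going to one isomer, with two bonds changing: C3-C8 breaks and C3-N1 forms. Note that both changing bonds end on C3, and the other ends are the two atoms of the cyano group. New in the product, `[C-:8]#[N+:1][C@@H:3]1N[C@@H]1C#C`, is the isocyano group: C3 now bears N1, N1 carries a formal plus charge, and C8 is a terminal carbon bonded to N1 alone, with a formal minus charge. Both barriers are electronic energies in the gas phase, counted from the minimum at the reactant end of the path, on geometries from B3LYP-D3(BJ)/def2-SVP. Between B3LYP/def2-SVP and B3LYP-D3(BJ)/def2-SVP this step's barrier moves by -0.3 kcal/mol: from 62.4 kcal/mol to 62.1 kcal/mol. Eight of ten of the 297 steps of its class computed alike show a move between -1.0 kcal/mol and +0.4 kcal/mol, with a median of -0.3 kcal/mol: this step lies inside that span. A small median move, -0.3 kcal/mol: the allowance is what to mind; what carries over to a next step computed alike is the barrier at B3LYP/def2-SVP plus the class's median, with an allowance of 0.7 kcal/mol, as an estimate of the barrier at B3LYP-D3(BJ)/def2-SVP: eight of ten or more of the counted steps lay inside. This step's own barriers, 62.4 kcal/mol at B3LYP/def2-SVP and 62.1 kcal/mol at B3LYP-D3(BJ)/def2-SVP, differ by 0.3 kcal/mol; once the median is added the distance is 0.0 kcal/mol (the sum: 62.1 kcal/mol): within the allowance. This step is itself among the 297 steps counted.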